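The bonds to be made and broken stand in the reaction as drawn, `CCOc1cc[c:1]([N+:8]#[C-:4])cc1>>CCOc1cc[c:1]([C:4]#[N:8])cc1`: C1-C4 forms and C1-N8 breaks. As drawn, from left to right, this step is a rearrangement of an isocyanide to a nitrile. The reactant, `[C-:4]#[N+:8][c:1]1ccc(OCC)cc1`, carries a six-membered carbon ring with two substituents on opposite ring positions. One substituent is an ethoxy group, whose oxygen is attached to the ring carbon across from C1 and whose two-carbon chain ends in a methyl group. The other substituent is the isocyanide group, attached to the ring at C1 through its nitrogen, N8. N8 bears a formal positive charge and is joined by a triple bond to the terminal carbon C4, which bears a formal negative charge and has no further neighbour. The heavy atoms of this group run from C1 through N8 to C4, with C4 at the open end. The four remaining ring positions each bear a hydrogen, two of them flanking C1. C1 is the atom at which both bond changes take place: it is a ring carbon with two ring neighbours, and its two ring bonds stay as drawn on both sides of the arrow. C4 and N8 stay joined by a triple bond on both sides as well. The ethoxy group and the ring hydrogens stand outside the list of changing bonds. C1-N8 breaks and C1-C4 forms, so the group at C1 changes the atom through which it is attached, and no atom enters or leaves. In the product, `CCOc1cc[c:1]([C:4]#[N:8])cc1`, free of formal charges, N8 is the terminal atom, and the new C1-C4 bond ties the ring to C4, which bears C1 and the triple bond. On geometries from B3LYP-D3(BJ)/def2-SVP throughout: electronic energies in the gas phase, with barriers from the reactant at its lowest located minimum. Between B3LYP-D3(BJ)/def2-SVP and ωB97M-V/def2-TZVP this step's barrier moves by -4.5 kcal/mol: from 42.4 kcal/mol to 37.9 kcal/mol. Among the 192 steps of its class computed alike the median move is -5.0 kcal/mol; between -5.7 kcal/mol and -4.8 kcal/mol lie eight of ten: this step lies over the upper end of that span. A next step of this class computed alike: its barrier at B3LYP-D3(BJ)/def2-SVP plus the class's median, give or take 0.7 kcal/mol, is what to expect at ωB97M-V/def2-TZVP: it held in eight of ten or more of these steps. Tried on this step: 37.4 kcal/mol expected, 37.9 kcal/mol found at ωB97M-V/def2-TZVP: off by 0.5 kcal/mol, inside the allowance.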